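`C[CH2:1][OH:8].COC(=O)OC[CH:5]=[O:2]>>C[CH:1]=[O:8].COC(=O)OC[CH2:5][OH:2]`

`C[CH2:1][OH:8].C1COC(C[CH:5]=[O:2])O1>>C[CH:1]=[O:8].C1COC(C[CH2:5][OH:2])O1`

The pair shown is made of two reactions of a single class: from left to right as drawn, an uncatalysed transfer of two hydrogens from an alcohol to a carbonyl group each time.

Both the methoxycarbonyloxy member and the 1,3-dioxolan-2-yl member have ethanol on the left-hand side and acetaldehyde on the right-hand side, with C1 as the alcohol carbon and O8 as its oxygen. Beside the ethanol stands an aldehyde, with C5 as the carbonyl carbon and O2 as the carbonyl oxygen. Beside the acetaldehyde stands the primary alcohol with the carbon skeleton of that aldehyde. The right-hand side of each reaction has two bonds that the left-hand side lacks: H1-C5 and H8-O2. Two bonds of the left-hand side are gone: H1-C1 and O8-H8. C1-O8 rises to a double bond, and C5-O2 drops to a single bond. The one group that changes hangs on the methylene carbon joined to C5. In the methoxycarbonyloxy member, that carbon carries the methoxycarbonyloxy group, bound through an oxygen. In the 1,3-dioxolan-2-yl member, it carries a five-membered ring of three carbons and two oxygens, bound through the ring carbon between the two oxygens. On both sides of each reaction, the group stands neither on an atom whose bonds change nor next to one: the methylene carbon lies between it and C5.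

Reactants and products keep the structures optimised at B3LYP-D3(BJ)/def2-SVP, at whichever level their energy is computed; what is compared throughout is the electronic reaction energy in the gas phase; right-hand side less left-hand side, taken between the separate, relaxed molecules of the two sides: that is either member's reaction energy; lower means more negative or less positive, and a lower member is named only where the two differ by more than 1.0 kcal/mol.

At M06-2X/def2-TZVP the methoxycarbonyloxy member shows a reaction energy of -4.6 kcal/mol, the 1,3-dioxolan-2-yl member one of -3.5 kcal/mol: the methoxycarbonyloxy member is lower in reaction energy by 1.1 kcal/mol.

The methoxycarbonyloxy member's reaction energy at ωB97M-V/def2-TZVP amounts to -4.7 kcal/mol, the 1,3-dioxolan-2-yl member's to -3.5 kcal/mol, so that the methoxycarbonyloxy member lies 1.2 kcal/mol lower.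

The difference, the 1,3-dioxolan-2-yl member's reaction energy less the methoxycarbonyloxy member's, is itself a reaction energy: that of a formal exchange, the 1,3-dioxolan-2-yl member's reaction run forwards and the methoxycarbonyloxy member's run backwards.

From M06-2X/def2-TZVP to ωB97M-V/def2-TZVP, -0.1 kcal/mol is the shift of the methoxycarbonyloxy member's reaction energy and 0.0 kcal/mol that of the 1,3-dioxolan-2-yl member's: the difference goes from +1.1 kcal/mol to +1.2 kcal/mol, a change of 0.1 kcal/mol.

Within the class (249 counted pairs from 225 reactions), the median shift of a reaction energy is 0.2 kcal/mol in size, the median change of a difference 0.2 kcal/mol; eight in ten differences change by 0.4 kcal/mol or less; of 154 pairs with a lower member at M06-2X/def2-TZVP, that member is still the lower at ωB97M-V/def2-TZVP in 150, the other one in none, and the call is too close in 4; that count includes this pair.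

On a further pair from this class, take the difference at ωB97M-V/def2-TZVP to be its value at M06-2X/def2-TZVP: within 0.4 kcal/mol of that value eight times out of ten; the ranking is kept in 150 of 154 ranked pairs; in this class one reaction energy alone shifts no more than a difference changes: 0.2 kcal/mol against 0.2 kcal/mol in the median; the counts compare one setting with the other and give no verdict on either level.

The rule, applied to this pair, misses by 0.1 kcal/mol, within the 0.4 kcal/mol allowed; and the methoxycarbonyloxy member keeps the lower reaction energy from M06-2X/def2-TZVP to ωB97M-V/def2-TZVP.

How often such an estimate holds was counted on some computed cases of the class; for further cases it may hold less often.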